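In the reactant `C[Si](C)(C)O[C@H:1]([O:8][CH:3]=[CH2:6])[CH:9]=[CH2:5]` the carbon C1 carries four different neighbours: a hydrogen, the trimethylsilyloxy group, the vinyl group that begins at C9 and ends at the methylene carbon C5, and the oxygen O8. O8 in turn holds a second vinyl group, made of C3 and the terminal methylene carbon C6. Read as a chain, the reacting atoms run C5, C9, C1, O8, C3, C6, with a double bond at each end and the two single bonds of O8 in the middle. The silyl group itself is bonded to none of these six atoms; its oxygen sits on C1 and stays there.

The product `C[Si](C)(C)O/[CH:1]=[CH:9]\[CH2:5][CH2:6][CH:3]=[O:8]` shows what must happen. The two methylene ends are joined, so C6-C5 forms. The link between the acetal carbon and the vinyl oxygen is gone, so O8-C1 breaks. Around these two events the multiple bonds shift by one position. C3-O8 rises to a double bond and becomes the aldehyde group. C1-C9 rises to a double bond and becomes a silyl enol ether. C6-C3 drops to a single bond, and C9-C5 drops to a single bond. At the transition state the reacting atoms form a ring of six atoms, and its shape is a boat.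

Three questions remain open. Where along the path does the top of the energy profile lie? How far apart do C6 and C5, and O8 and C1, stand at that place? And do the new carbon-carbon bond and the departing carbon-oxygen bond change side by side, or one after the other?

Two conventions are needed for the walk along the path: the level is B3LYP-D3(BJ)/def2-SVP in the gas phase and the energies are given in electronic energy, unless something else is named; a barrier is counted from the minimum at the reactant end of the path; bond orders are Wiberg bond orders in the IAO basis.

The place to inspect is the top of the profile, with attention on the two distances that close and open the ring: at 42% of the stretch of the path in which the bonds change the electronic energy at B3LYP-D3(BJ)/def2-SVP in the gas phase is 23.1 kcal/mol above the minimum at the reactant end of the path, with C6-C5 at 2.56 Å (bond order 0.23), O8-C1 at 2.08 Å (0.28). For the height of the climb, the geometry's own level yields a 23.1 kcal/mol barrier in electronic energy above the minimum at the reactant end of the path at B3LYP-D3(BJ)/def2-SVP in the gas phase. A single-point energy on the same structures puts beside it a 30.7 kcal/mol barrier in electronic energy above the minimum at the reactant end of the path at ωB97M-V/def2-TZVP//B3LYP-D3(BJ)/def2-SVP in the gas phase.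

The question of sequence is settled by following the bond orders of the two bonds over the whole stretch: along the path C6-C5 lags behind O8-C1.

What is left is the product end. There the things to look at are the distance between the two former methylene ends, the separation of O8 from C1, and the position of the energy against the starting minimum: at 99% of the stretch of the path in which the bonds change the electronic energy at B3LYP-D3(BJ)/def2-SVP in the gas phase is 5.2 kcal/mol below the minimum at the reactant end of the path, with C6-C5 at 1.67 Å (bond order 0.91), O8-C1 at 2.54 Å (0.02).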